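The forecaster could see two drawn structures and the list of bonds that change. It saw nothing of the calculation behind them. The reactant is `C/[C:7](=[N:2]/[C-:9]=[NH2+])[C:3]1(O)C[NH:5]1`, the product `C[C:7]1=[C:3](O)C[NH:5][C:9](N)=[N:2]1`.

What do the drawings say? In the reactant N5 belongs to a ring of three atoms, next to C3, which bears a hydroxyl group. C3 is joined to C7, C7 bears a methyl group and is doubly bonded to N2, and N2 is joined to C9. C9 is drawn with a formal negative charge, the nitrogen attached to it with a formal positive one. In the product the ring has six atoms. N5-C9 forms and N5-C3 breaks. C3-C7 and N2-C9 rise to double bonds, and C7-N2 and the bond from C9 to the terminal nitrogen drop to single bonds.

What would bring N5 to C9? The forecaster pictured C9 as a carbon with an empty orbital. It reasoned that such a carbon should readily accept the lone pair on N5. It thought that the short chain between the two atoms would put N5 within reach.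

How high should the climb be? The forecaster expected the opening of the small ring, the end of the charge separation and the new conjugated ring to release much energy. The forecaster reasoned that this driving force and a reactive C9 should keep the barrier moderate.

How should the transition state look? The forecaster expected the old bond to be moderately stretched, and it expected the new bond to be still long. It judged that breaking and making would be roughly in balance, so that the saddle point should lie in the middle of the path.

Now the calculation, beginning with the geometry. The new bond comes out with N5-C9 at 1.72 Å at the transition state, against N5-C9 at 1.37 Å at the product end of the path. On that distance, the blind forecast of 2.10 Å for N5-C9 at the transition state was 0.38 Å too long.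

The old bond is next. The calculation gives N5-C3 at 1.45 Å at the reactant end of the path and N5-C3 at 1.50 Å at the transition state. On this length, the forecast of 1.90 Å for N5-C3 was 0.40 Å too long.

Which motion carries the molecule over the saddle point? The calculation gives a single imaginary frequency of 335i cm-1, and of the stretching of the two forming and breaking bonds in the imaginary mode, N5-C9 makes up 97%.

How far have the bonds come? Here by bond order is meant the Wiberg bond order in the IAO basis, by charge the IAO charge, at B3LYP-D3(BJ)/def2-SVP. By that measure N5-C9 has made 52% of its change in bond order at the transition state, while N5-C3 has made 11% of its change in bond order. Making thus runs ahead of breaking, whereas the forecaster had expected a rough balance. The calculation also finds that on average the two forming and breaking bonds stand at 32% of their change in bond order. On the place of the saddle point along the path, the blind forecast that the transition state would be central does not hold: the saddle point is early.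

What of the nitrogen that moves? The calculation gives a charge of -0.44 e on N5 at the reactant end of the path and a charge of -0.24 e on N5 at the transition state.

The energies remain. For them, barriers are counted from the minimum at the reactant end of the path; unless something else is named they are given in electronic energy, in the gas phase, at ωB97M-V/def2-TZVP//B3LYP-D3(BJ)/def2-SVP. From one end of the path to the other the calculation gives a reaction energy of -61.8 kcal/mol in electronic energy between the minima at the two ends of the path at ωB97M-V/def2-TZVP//B3LYP-D3(BJ)/def2-SVP in the gas phase. Two other functionals were applied to the climb, and one yields an 18.2 kcal/mol barrier in electronic energy above the minimum at the reactant end of the path at B3LYP-D3(BJ)/def2-SVP in the gas phase. The other yields a 19.4 kcal/mol barrier in electronic energy above the minimum at the reactant end of the path at M06-2X/def2-TZVP//B3LYP-D3(BJ)/def2-SVP in the gas phase. The reference calculation gives an 18.7 kcal/mol barrier in electronic energy above the minimum at the reactant end of the path at ωB97M-V/def2-TZVP//B3LYP-D3(BJ)/def2-SVP in the gas phase. On this height, the blind forecast of 14.0 kcal/mol for the barrier in electronic energy above the minimum at the reactant end of the path at ωB97M-V/def2-TZVP//B3LYP-D3(BJ)/def2-SVP in the gas phase was 4.7 kcal/mol too low.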